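`O=c1o[cH:1][cH:7][cH:2][c:6]1F.c1coc([C:5]#[CH:8])n1>>O=C1O[C@@H:1]2[CH:7]=[CH:2][C@@:6]1(F)[C:5](c1ncco1)=[CH:8]2`

`O=c1o[cH:1][cH:7][cH:2][c:6]1Cl.c1coc([C:5]#[CH:8])n1>>O=C1O[C@H:1]2[CH:7]=[CH:2][C@:6]1(Cl)[C:5](c1ncco1)=[CH:8]2`

Taken from left to right as drawn, the one reaction is a Diels-Alder reaction of a 2-pyrone with an alkyne and so is the other.

The fluoro member and the chloro member share one alkyne: its terminal carbon C8 bears hydrogen, and its inner carbon C5 bears a five-membered ring of oxygen, nitrogen and three carbons, attached through the carbon between oxygen and nitrogen. On each left-hand side this alkyne stands beside a separate six-membered lactone ring, in which C1 is bonded to the ring oxygen and C6 to the carbonyl carbon, with C7 and C2 completing the ring between them. Each right-hand side is one bicyclic lactone. Its bridgeheads are C1 and C6, linked by three bridges of two atoms each: C7 and C2, C8 and C5, and the ring oxygen with the carbonyl carbon. Two bonds form, C6-C5 and C1-C8, and no pair of bonded atoms comes apart. C7-C1 and C6-C2 drop to single bonds, C2-C7 rises to a double bond, and C5-C8, triple on the left-hand side, is double on the right-hand side. The one group changed is the halogen on C6: fluorine in the fluoro member, chlorine in the chloro member. On the left-hand side it sits on a ring carbon between C2 and the carbonyl carbon. On the right-hand side it sits on the bridgehead C6, which now also carries C5. On both sides its carbon is thus one of the atoms whose bonds change.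

Which member has the lower, that is the more negative, reaction energy is said only for differences above 1.0 kcal/mol; the structures of reactants and products were optimised once, at B3LYP-D3(BJ)/def2-SVP, and both levels use them; both reaction energies are defined alike: the difference between the separate, relaxed molecules of the two sides, with the left-hand side subtracted; gas phase and electronic energy are common to the four reaction energies. The reaction energies at M06-2X/def2-TZVP are -37.0 kcal/mol (the fluoro member) and -33.1 kcal/mol (the chloro member): a difference of 3.9 kcal/mol, and the fluoro member lies lower. At ωB97M-V/def2-TZVP the fluoro member shows a reaction energy of -41.7 kcal/mol, the chloro member one of -38.3 kcal/mol: a difference of 3.4 kcal/mol, and the fluoro member lies lower. Run the chloro member's reaction forwards and the fluoro member's backwards, on paper: the energy of that exchange is the chloro member's reaction energy less the fluoro member's. On going from M06-2X/def2-TZVP to ωB97M-V/def2-TZVP the reaction energy of the fluoro member shifts by -4.7 kcal/mol, the one of the chloro member by -5.2 kcal/mol; with its sign, the difference is +3.9 kcal/mol before and +3.4 kcal/mol after the change, 0.5 kcal/mol apart. From 315 reactions of this class 533 pairs were formed and counted: 0.5 kcal/mol is the median size of a difference's change, 4.8 kcal/mol that of a reaction energy's shift; in eight pairs out of ten the change is 0.8 kcal/mol or less; a lower member is named at M06-2X/def2-TZVP in 421 pairs; at ωB97M-V/def2-TZVP that member stays lower in 389, gives way in none, and the call is too close in 32; this pair was itself counted. On a further pair from this class, estimate the difference at ωB97M-V/def2-TZVP by the one at M06-2X/def2-TZVP; eight times out of ten the two lie within 0.8 kcal/mol; of the 421 ranked pairs the ranking survives in 389; the 0.5 kcal/mol of a difference compares with 4.8 kcal/mol for a reaction energy on its own: at least double; what is measured is the change of level, not the error of either level. This pair: a change of 0.5 kcal/mol in the difference, within the 0.8 kcal/mol that covers eight pairs in ten; and the fluoro member keeps the lower reaction energy from M06-2X/def2-TZVP to ωB97M-V/def2-TZVP.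

How often such an estimate holds was counted on some computed cases of the class; for further cases it may hold less often.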